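What happens to the bonds in `C/[CH:4]=[C:1](\[NH2:2])[C:3]1(O)OO1>>C[CH:4]([C-:1]=[NH2+:2])[C:3]1(O)OO1`, and what barrier does this step have?

The bond to make is C3-C4, and the bond to break is C3-C1. In this step a carbon-carbon bond forms, a carbon-carbon bond breaks, a carbon-nitrogen single bond becomes a double bond and a carbon-carbon double bond becomes a single bond; the steps of its class, steps that start from one molecule, taken from a public data set and computed anew, all share this pattern of bonds between the same elements. For the class it counts which bonds change and which of them share an atom, nothing else in the molecule; no member has more than 10 non-hydrogen atoms.

Start with the reactant, a single neutral molecule with no formal charges. Its carbon-carbon double bond joins C1 and C4. C4 carries a methyl group and one hydrogen. C1 carries no hydrogen: its three neighbours are C4, the amino nitrogen N2 and C3, and N2 bears two hydrogens. C3 is a ring carbon with a hydroxyl group on it, and its ring has three members: C3 and two oxygen atoms bonded to each other. C3 is therefore bonded to C1, to the hydroxyl oxygen and to both ring oxygens.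

In the step, C1-N2 rises to a double bond and C1-C4 drops to a single bond. At the saddle point, C1, C3 and C4 form a ring of three atoms, and N2 lies outside it.

The product is again one molecule, an isomer of the reactant. What is new in it is the link from C4 to C3. C1 now has two neighbours, C4 and N2, and a formal negative charge, while N2 has a formal positive charge.

B3LYP-D3(BJ)/def2-SVP for energies, geometries and harmonic frequencies alike, an ideal gas at 298.15 K and 1 atm; in this class one molecule passes through the saddle point, and barriers count from the minimum at the reactant end of the path. To the electronic barrier are added the changes in zero-point energy and thermal enthalpy and the entropy term, which is minus the temperature times the change in entropy. The electronic barrier of this step, 74.4 kcal/mol, becomes 73.5 kcal/mol in free energy: the correction amounts to -0.9 kcal/mol. Over 110 counted steps of the class: a median correction of -1.6 kcal/mol, -2.5 kcal/mol to -0.8 kcal/mol for four in five; this step's correction lies inside that range. Taking 1.6 kcal/mol off the electronic barrier of each of these steps gave the one in free energy to within 0.9 kcal/mol in at least four cases in five: the margin to keep. Applied here the rule yields 72.8 kcal/mol, the calculation 73.5 kcal/mol; that leaves 0.7 kcal/mol, which is inside the margin.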